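`C=N[N:3]=[CH2:8].N[CH:1](O)[CH3:4]`

The bonds to be made and broken, H4-C8 and H1-N3 on one side and C4-H4 and C1-H1 on the other, stand in the labelled reaction `C=N[N:3]=[CH2:8].N[CH:1](O)[CH3:4]>>N[C:1](O)=[CH2:4].C=N[NH:3][CH3:8]`. The steps of one class all share one pattern of changing bonds between the same elements; in this step a carbon-hydrogen bond forms, a hydrogen-nitrogen bond forms, two carbon-hydrogen bonds break, a carbon-carbon single bond becomes a double bond and a carbon-nitrogen double bond becomes a single bond; the members are steps that start from two molecules, taken from a public data set and computed anew. For the class it counts which bonds change and which of them share an atom, nothing else in the molecules; no member has more than 9 non-hydrogen atoms. The molecule `C=N[N:3]=[CH2:8]` is a chain of four heavy atoms, carbon, nitrogen, nitrogen, carbon, with a carbon-nitrogen double bond at each end and a nitrogen-nitrogen single bond in the middle. Its reacting end is C8, a methylene carbon double-bonded to N3, and N3 carries the second nitrogen and no hydrogen. The partner `[CH3:4][CH:1](N)O` is a two-carbon chain: C1 bears an amino group, a hydroxyl group and H1, and C4 is a methyl carbon that carries H4 beside two further hydrogens. Neither molecule bears a formal charge. Two hydrogens cross between the molecules: H1 passes from C1 to N3, and H4 passes from C4 to C8. The two carbons that give up hydrogen are neighbours, and the two atoms that take it up are the ends of one double bond. At the saddle point the six atoms C1, H1, N3, C8, H4 and C4 form a ring. In `[CH2:4]=[C:1](N)O` the new C1-C4 double bond joins a carbon bearing the amino and hydroxyl groups to a methylene end. In `C=N[NH:3][CH3:8]` N3 now bears the former H1 and has a single bond to C8, a methyl carbon holding the former H4. The geometries come from B3LYP-D3(BJ)/def2-SVP; the barriers, electronic energies in the gas phase, count from the separated molecules. -5.9 kcal/mol: by so much this step's barrier moves from B3LYP/def2-SVP, 49.3 kcal/mol, to B3LYP-D3(BJ)/def2-SVP, 43.4 kcal/mol. That move has a median of -5.8 kcal/mol in its class (54 steps computed alike) and runs from -6.6 kcal/mol to -4.8 kcal/mol in eight of ten: this step lies inside that span. Take the barrier at B3LYP/def2-SVP of a next step computed alike and add the median of its class; the barrier at B3LYP-D3(BJ)/def2-SVP should lie within 1.0 kcal/mol of that: the sum lay that near in eight of ten or more of the steps counted. This step's own barriers, 49.3 kcal/mol at B3LYP/def2-SVP and 43.4 kcal/mol at B3LYP-D3(BJ)/def2-SVP, differ by 5.9 kcal/mol; the class's median added gives a sum of 43.5 kcal/mol, 0.1 kcal/mol away: within the allowance. This step belongs to the 54 steps counted. This step's barrier is better taken from ωB97M-V/def2-TZVP, which on the same geometries gives 58.8 kcal/mol.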